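Start with the groups on the reacting atoms in `C/[CH:5]=[N+:3](/C)[O-:6].C/[CH:7]=[CH:4]/[N+](=O)[O-]>>C[C@@H:5]1[N:3](C)[O:6][C@@H:4]([N+](=O)[O-])[C@@H:7]1C`. In the first molecule, C5 carries a methyl group and one hydrogen and is double-bonded to N3. N3 carries a second methyl group and O6, the oxygen with the negative formal charge. In the second molecule, C7 carries a methyl group, C4 carries the nitro group, and a double bond joins these two carbons.

Which bonds must change to reach the product as drawn? Two bonds form, C5-C7 and O6-C4, and they close a five-membered ring of C5, N3, O6, C4 and C7. C5-N3 drops to a single bond, and so does C7-C4. As drawn, from left to right, this step is a 1,3-dipolar cycloaddition of a nitrone to an alkene.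

Where does the saddle point come from? It was optimised at B3LYP-D3(BJ)/def2-SVP, as were the minima on both sides. There the reacting atoms form a ring of five atoms, and the shape is endo. Two further levels enter as single points on those geometries.

How high is the barrier, and how far does the number differ from level to level? Unless the sentence names something else, read every energy as electronic energy at B3LYP-D3(BJ)/def2-SVP in the gas phase and every barrier as measured from the separated molecules. The climb to the saddle point comes out as a barrier of 7.1 kcal/mol in electronic energy above the separated molecules at B3LYP-D3(BJ)/def2-SVP in the gas phase. The next single point yields a barrier of 5.6 kcal/mol in electronic energy above the separated molecules at PBE0-D3(BJ)/def2-SVP//B3LYP-D3(BJ)/def2-SVP in the gas phase. The remaining one yields a barrier of 9.4 kcal/mol in electronic energy above the separated molecules at ωB97X-D/def2-SVP//B3LYP-D3(BJ)/def2-SVP in the gas phase.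

What separates the two ends of the step? The calculation arrives at a reaction energy of -31.0 kcal/mol in electronic energy between the separate, relaxed molecules of the two sides at B3LYP-D3(BJ)/def2-SVP in the gas phase. One single point brings a reaction energy of -37.5 kcal/mol in electronic energy between the separate, relaxed molecules of the two sides at PBE0-D3(BJ)/def2-SVP//B3LYP-D3(BJ)/def2-SVP in the gas phase. The other brings a reaction energy of -37.8 kcal/mol in electronic energy between the separate, relaxed molecules of the two sides at ωB97X-D/def2-SVP//B3LYP-D3(BJ)/def2-SVP in the gas phase.

How large is each shift in the barrier, and in which direction? Taking the levels in the same order, set against B3LYP-D3(BJ)/def2-SVP, PBE0-D3(BJ)/def2-SVP//B3LYP-D3(BJ)/def2-SVP lowers the barrier, counted from the separated molecules, by 1.5 kcal/mol; both barriers are in electronic energy in the gas phase. For the remaining level, set against B3LYP-D3(BJ)/def2-SVP, ωB97X-D/def2-SVP//B3LYP-D3(BJ)/def2-SVP raises the barrier, counted from the separated molecules, by 2.3 kcal/mol; both barriers are in electronic energy in the gas phase.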